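`COCc1cccc[c:5]1[O:4][C:1](C)=[S:9]`

The bond to make is C5-S9 and the bond to break is C5-O4, in this reaction: `COCc1cccc[c:5]1[O:4][C:1](C)=[S:9]>>COCc1cccc[c:5]1[S:9][C:1](C)=[O:4]`. The step drawn here, read from left to right, is a 1,3 shift of an aryl group from oxygen to sulfur in O-aryl thiono compounds. The reactant is a benzene ring with substituents on two neighbouring carbons. At C5 the ring carries O4, which links C5 to C1. C1 is the carbon of a thiocarbonyl group: it bears a methyl group and a double bond to S9, and S9 is bound to C1 alone. C5 and S9 are connected only through O4 and C1. The ring carbon next to C5 bears a methoxymethyl group, whose methylene joins the ring to the methoxy oxygen. In the product, a thioester, C5-S9 is the new bond and C5 now bears sulfur in place of oxygen. S9 links the ring to C1, O4-C1 rises to a double bond and C1-S9 drops to a single bond. O4 is now a carbonyl oxygen, bound to C1 alone. Counted from the reactant at its lowest located minimum: electronic energies, gas phase, geometries from B3LYP-D3(BJ)/def2-SVP throughout. 46.2 kcal/mol at M06-2X/def2-TZVP, 43.6 kcal/mol at ωB97M-V/def2-TZVP: this step's barrier moves by -2.6 kcal/mol between the two. Computed alike, 253 steps of its class show a median move of -2.6 kcal/mol; eight of ten are found in the span from -2.8 kcal/mol to -2.4 kcal/mol: this step lies inside that span. What carries over to a next step computed alike is the barrier at M06-2X/def2-TZVP plus the class's median, with an allowance of 0.2 kcal/mol, as an estimate of the barrier at ωB97M-V/def2-TZVP: among the steps counted the allowance covered eight of ten or more. This step's own barriers, 46.2 kcal/mol at M06-2X/def2-TZVP and 43.6 kcal/mol at ωB97M-V/def2-TZVP, differ by 2.6 kcal/mol; the class's median added gives a sum of 43.6 kcal/mol, 0.0 kcal/mol away: within the allowance. This step belongs to the 253 steps counted.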